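`C[C:1](=[O:6])[C:9](c1cccnc1)=[C:4]=[O:3].[CH2:7]=[O:5]`

The ketene carbon C4 carries O3 and is double-bonded to C9. C9 in turn bears a pyridine ring and the acetyl carbon C1, which holds a methyl group and the carbonyl oxygen O6. The other partner is plain formaldehyde, with only hydrogens on C7 beside its oxygen O5. Written out as a reaction, this is `C[C:1](=[O:6])[C:9](c1cccnc1)=[C:4]=[O:3].[CH2:7]=[O:5]>>C[C:1]1=[C:9](c2cccnc2)[C:4](=[O:3])[O:5][CH2:7][O:6]1`. The step drawn here, read from left to right, is a [4+2] cycloaddition of an alpha-oxoketene with a carbonyl compound to a 1,3-dioxin-4-one.

Two bonds form, O6-C7 and C4-O5. In the drawing, C1-C9 gains double-bond character, and O6-C1, C9-C4 and C7-O5 each drops to a single bond. The drawn product is a six-membered ring that holds both heavy atoms of formaldehyde.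

From the structures one would expect C4 to be the most electrophilic site, and O5 should be the obvious nucleophile toward it. The forecaster reasoned that C7 was only mildly electrophilic and that O6 was a weak nucleophile. It concluded that C4-O5 would change before O6-C7. The forecaster pictured one transition state and no intermediate, and it expected the path to run in one stage. The forecaster reasoned that one bond would be largely made and the other barely started at the transition state. That transition state should sit midway between the two ends of the path. The forecaster guessed a figure for the barrier from how reactive the ketene and formaldehyde should be.

The level is B3LYP-D3(BJ)/def2-SVP in the gas phase and the energies are given in electronic energy, unless something else is named; a barrier is counted from the complex of the two partners. By bond order is meant the Wiberg bond order in the IAO basis. The atoms to watch are O6, C7, C4 and O5: at 1% of the stretch of the path in which the bonds change the electronic energy at B3LYP-D3(BJ)/def2-SVP in the gas phase is 5.8 kcal/mol above the complex of the two partners, with O6-C7 at 2.38 Å (bond order 0.08), C4-O5 at 2.50 Å (0.05).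

Where does the transition state lie? The transition state comes at 31% of the stretch of the path in which the bonds change. The blind forecast that the transition state would be central does not hold: judged by how far the bond changes have come at the transition state, 17% on average (under 40% early, over 60% late), the transition state is early; the per cent of the stretch says where it lies on the way, which is another measure.

How high is the climb to it? The calculation gives a barrier in electronic energy above the complex of the two partners at ωB97M-V/def2-TZVP//B3LYP-D3(BJ)/def2-SVP in the gas phase that comes to 10.3 kcal/mol. Beside it stands a barrier in electronic energy above the complex of the two partners at B3LYP-D3(BJ)/def2-SVP in the gas phase that comes to 7.4 kcal/mol. The blind forecast of 14.0 kcal/mol for the barrier in electronic energy above the complex of the two partners at B3LYP-D3(BJ)/def2-SVP in the gas phase was 6.6 kcal/mol too high.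

Do O6-C7 and C4-O5 change together or one after the other? The blind forecast that C4-O5 would change before O6-C7 along the path does not hold: along the path O6-C7 and C4-O5 change together. O6-C7 and C4-O5 are about equally far along at the transition state. Along the stretch, O6-C7 reaches half of its change at 58% of the stretch of the path in which the bonds change, and C4-O5 reaches half of its change at 59% of that stretch. As for the shape of the path, the blind forecast that the path would run in one stage holds: the path runs in one stage.

Now look again at O6-C7 and C4-O5: at 98% of the stretch of the path in which the bonds change the electronic energy at B3LYP-D3(BJ)/def2-SVP in the gas phase is 24.9 kcal/mol below the complex of the two partners, with O6-C7 at 1.43 Å (bond order 0.90), C4-O5 at 1.40 Å (0.93).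

The point at 98% of that stretch is not the path's end: its energy stands 7.3 kcal/mol above the minimum at the product end of the path. The step has a reaction energy of -32.2 kcal/mol in electronic energy between the minima at the two ends of the path at B3LYP-D3(BJ)/def2-SVP in the gas phase.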